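`[H]/N=[C:4](/[N:3]=C)[N:9](O)[C:7](=C)C`

Two bonds carry this rearrangement: C7-N3 forms and N9-C7 breaks. In the starting material `[H]/N=[C:4](/[N:3]=C)[N:9](O)[C:7](=C)C` the isopropenyl carbon C7 sits on N9, the nitrogen that also bears the hydroxyl group. N9 is tied to the central carbon C4, and C4 in turn holds N3, the nitrogen of the methylene imine. The product `[H]/N=[C:4]([N:3]([CH2-])[C:7](=C)C)\[N:9]=[O+]\[H]` has the isopropenyl group on N3. As drawn, N3 there carries a carbanionic methylene group, and N9 is doubly bonded to a protonated, positively charged oxygen. C4 stays where it is and keeps both nitrogens; the drawn structures also show that N9-C4 remains a single bond. So C7 hops from one nitrogen to the other across C4.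

That leaves a handful of practical questions. How high is the climb? Where on the path does the top lie? How do the two changing bonds stand along the way, and where does the energy stand once the isopropenyl group has arrived on N3?

Some conventions come up front. For the energies, what follows is electronic energy at B3LYP-D3(BJ)/def2-SVP in the gas phase wherever nothing else is named, with each barrier counted from the minimum at the reactant end of the path. For the bonding, charges are IAO charges and bond orders are Wiberg bond orders in the IAO basis.

Start near the reactant end and look at the two distances from C7, one to each nitrogen. In the calculation, at 24% of the stretch of the path in which the bonds change the electronic energy at B3LYP-D3(BJ)/def2-SVP in the gas phase is 12.9 kcal/mol above the minimum at the reactant end of the path, with C7-N3 at 2.36 Å (bond order 0.03), N9-C7 at 1.47 Å (0.96).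

The next thing to look for is the place where each bond is midway through its change. For the new bond, C7-N3 reaches half of its change at 64% of the stretch of the path in which the bonds change. For the old one, N9-C7 reaches half of its change at 69% of that stretch.

Then comes the top of the path. Here the transition state lies at 71% of that stretch, and judged by how far the bond changes have come, the transition state is late. What does C7 look like there, held between N9 and N3? The computed path answers that at 71% of the stretch of the path in which the bonds change the electronic energy at B3LYP-D3(BJ)/def2-SVP in the gas phase is 58.3 kcal/mol above the minimum at the reactant end of the path, with C7-N3 at 1.68 Å (bond order 0.65), N9-C7 at 1.86 Å (0.48). As for the shape of the whole profile, the path has a single stage.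

The cost of the migration comes out as a 58.3 kcal/mol barrier in electronic energy above the minimum at the reactant end of the path at B3LYP-D3(BJ)/def2-SVP in the gas phase. A single-point check on the same geometries returns a 59.9 kcal/mol barrier in electronic energy above the minimum at the reactant end of the path at ωB97M-V/def2-TZVP//B3LYP-D3(BJ)/def2-SVP in the gas phase.

What remains is the product end. The things to watch there are the distance from C7 to N9, the bond from C7 to N3, and the energy of the charge-separated structure against the starting material. Close to the end of the bond changes, at 99% of the stretch of the path in which the bonds change the electronic energy at B3LYP-D3(BJ)/def2-SVP in the gas phase is 43.5 kcal/mol above the minimum at the reactant end of the path, with C7-N3 at 1.48 Å (bond order 0.92), N9-C7 at 2.25 Å (0.08).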